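`CO[C:8]([O:3][C@@H:4](Oc1ccccc1)[CH:7]=[CH2:9])=[CH2:1]`

The first thought on seeing the structures is of a closed array of six atoms, O3, C4, C7, C9, C1 and C8: `CO[C:8]([O:3][C@@H:4](Oc1ccccc1)[CH:7]=[CH2:9])=[CH2:1]>>CO[C:8](=[O:3])[CH2:1][CH2:9]/[CH:7]=[CH:4]/Oc1ccccc1`. The step drawn here, read from left to right, is a Claisen-type [3,3]-sigmatropic rearrangement of an allyl vinyl or allyl aryl ether, sulfide or amine. In the reactant C8 carries the methoxy group and is joined to O3 and, by a double bond, to C1. O3 is also bonded to C4, which bears the phenoxy group and is bonded to C7, and C7 is doubly bonded to C9. Across the array C1-C9 forms and O3-C4 breaks. In the drawn product C8-O3 rises to a double bond and C4-C7 rises to a double bond, while C1-C8 drops to a single bond and C7-C9 drops to a single bond. The product is a methyl ester, and its phenoxy group stands on a trans double bond.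

The forecaster reasoned that C1 would be electron-rich and a good nucleophilic partner for C9. It concluded that this should pull the barrier down. The forecaster judged the phenoxy group on C4 to be the other decisive feature. As O3-C4 stretched, C4 should take on cationic character, and the lone pair of the phenoxy oxygen should delocalize into that centre. Bond breaking should then run ahead of bond making. That would give a loose transition state, with a long forming C1-C9 distance and an O3-C4 distance already beyond a normal single bond. The forecaster expected the change of the ketene acetal into an ester and a conjugated double bond to be strongly exothermic, and it concluded that the transition state should sit early. The path in question runs through a boat. The forecaster pictured the two double bonds eclipsing one another there. A penalty should then come on top of the barrier through a chair. The entropic cost of ordering the chain into a cyclic array should add to it. From these terms the forecaster estimated the free energy barrier and both distances.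

From here on the account is the calculation's, and what follows is free energy (harmonic, 1 M) at ωB97M-V/def2-TZVP on geometries from B3LYP-D3(BJ)/def2-SVP in the gas phase, with each barrier counted from the reactant at its lowest located minimum, wherever nothing else is named. The path has a single stage. The reactant faces a barrier that comes to 23.5 kcal/mol in free energy (harmonic, 1 M) above the reactant at its lowest located minimum at ωB97M-V/def2-TZVP//B3LYP-D3(BJ)/def2-SVP in the gas phase. The blind forecast of 25.0 kcal/mol for the barrier in free energy (harmonic, 1 M) above the reactant at its lowest located minimum at ωB97M-V/def2-TZVP//B3LYP-D3(BJ)/def2-SVP in the gas phase turned out 1.5 kcal/mol too high, which counts as a hit. Across the whole step the calculation gives a reaction energy that comes to -34.2 kcal/mol in free energy (harmonic, 1 M) between the reactant and the product, each at its lowest located minimum at ωB97M-V/def2-TZVP//B3LYP-D3(BJ)/def2-SVP in the gas phase.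

The geometry of the saddle point is the next question. There the reacting atoms lie in a ring of six, in the boat form. The new bond settles at a C1-C9 distance of 1.54 Å at the product end of the path, and the optimised saddle point has a C1-C9 distance of 2.71 Å at the transition state. The forecast of 2.35 Å for C1-C9 turned out 0.36 Å too short. The breaking bond starts from an O3-C4 distance of 1.43 Å at the reactant end of the path and reaches an O3-C4 distance of 1.93 Å at the transition state. The forecast of 2.10 Å for O3-C4 turned out 0.17 Å too long.

Lengths alone leave open how far the electrons have moved, and bond orders speak to that. For this account, by bond order is meant the Wiberg bond order in the IAO basis, by charge the IAO charge, at B3LYP-D3(BJ)/def2-SVP. The two bonds that form and break stand at a bond order of 0.17 for C1-C9 at the transition state and a bond order of 0.40 for O3-C4. The saddle point further has a bond order of 1.29 for C8-O3 and a bond order of 1.23 for C4-C7. It also has a bond order of 1.53 for C1-C8 and a bond order of 1.69 for C7-C9. Put as progress, C1-C9 has made 17% of its change in bond order, while O3-C4 has made 56% of its change in bond order. O3-C4 is further along than C1-C9 at the transition state, with a synchronicity of 0.47 at the transition state. The two forming and breaking bonds have made 37% of their change in bond order on average at the transition state. The blind forecast that the transition state would be early holds: the transition state is early.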